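Start with the drawing: `N#Cc1ccc([C:6]([O:9][CH2:2][C:1]#[CH:7])=[CH2:3])cc1>>N#Cc1ccc([C:6](=[O:9])[CH2:3][CH:7]=[C:1]=[CH2:2])cc1`. C6 carries three things: O9, the methylene end C3 through a double bond, and a benzene ring with a cyano group opposite the point of attachment. O9 is bonded to C2, a methylene carbon, and C2 to C1, which has a triple bond to the terminal carbon C7. Comparing the two sides, C3-C7 forms and O9-C2 breaks. C6-O9 rises to a double bond, C2-C1 rises to a double bond, and C3-C6 drops to a single bond. C1-C7, drawn triple on the left, is drawn double on the right. At the transition state the reacting atoms form a ring of six atoms.

The step drawn here, read from left to right, is a propargyl Claisen-type [3,3]-sigmatropic rearrangement to an allene.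

What has to be known before anyone quotes a barrier for this step? From which structure is the climb counted, what does the choice of method contribute, and does a surrounding medium move the number?

One convention comes first: barriers are counted from the reactant at its lowest located minimum; unless something else is named they are given in electronic energy, in the gas phase, at ωB97M-V/def2-TZVP//B3LYP-D3(BJ)/def2-SVP. On that count the step faces a 29.7 kcal/mol barrier in electronic energy above the reactant at its lowest located minimum at ωB97M-V/def2-TZVP//B3LYP-D3(BJ)/def2-SVP in the gas phase. Is that lowest minimum the structure from which the path sets out? A second starting point is the minimum at the reactant end of the path. From it the calculation has a 27.4 kcal/mol barrier in electronic energy above the minimum at the reactant end of the path at ωB97M-V/def2-TZVP//B3LYP-D3(BJ)/def2-SVP in the gas phase.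

Now the method: how much of the number belongs to the level chosen? The test is to keep the geometries and change the energy evaluation. With the saddle point and the minima on both sides kept as optimised at B3LYP-D3(BJ)/def2-SVP, the barrier in electronic energy above the reactant at its lowest located minimum in the gas phase comes to 24.3 kcal/mol at B3LYP-D3(BJ)/def2-SVP, 29.4 kcal/mol at M06-2X/6-311+G(d,p), 28.2 kcal/mol at M06-2X/6-31G(d), 24.2 kcal/mol at PBE0-D3(BJ)/def2-TZVP and 29.7 kcal/mol at ωB97M-V/def2-TZVP. Each of these still needs its shift against the method that made the geometries. Taking them in turn, in electronic energy in the gas phase, the change from B3LYP-D3(BJ)/def2-SVP to M06-2X/6-311+G(d,p)//B3LYP-D3(BJ)/def2-SVP raises the barrier, counted from the reactant at its lowest located minimum, by 5.1 kcal/mol. Next, in electronic energy in the gas phase, the change from B3LYP-D3(BJ)/def2-SVP to M06-2X/6-31G(d)//B3LYP-D3(BJ)/def2-SVP raises the barrier, counted from the reactant at its lowest located minimum, by 3.9 kcal/mol. And for the last of the three, in electronic energy in the gas phase, the change from B3LYP-D3(BJ)/def2-SVP to PBE0-D3(BJ)/def2-TZVP//B3LYP-D3(BJ)/def2-SVP moves the barrier, counted from the reactant at its lowest located minimum, by 0.1 kcal/mol, which counts as about the same.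

What does a continuum around the molecule do to the number? Four treatments remain to be checked, in two pairs. Going from the gas phase to a conductor-like polarizable continuum model of acetonitrile at B3LYP-D3(BJ)/def2-SVP, in electronic energy, moves the barrier, counted from the reactant at its lowest located minimum, by 0.2 kcal/mol, which counts as about the same. Beside it, going from the gas phase to the SMD (solvation model based on density) continuum model of acetonitrile at B3LYP-D3(BJ)/def2-SVP, in electronic energy, moves the barrier, counted from the reactant at its lowest located minimum, by 0.9 kcal/mol, which counts as about the same. For the second pair, going from the gas phase to a conductor-like polarizable continuum model of toluene at B3LYP-D3(BJ)/def2-SVP, in electronic energy, moves the barrier, counted from the reactant at its lowest located minimum, by 0.1 kcal/mol, which counts as about the same. Its partner reads differently in size: going from the gas phase to the SMD (solvation model based on density) continuum model of toluene at B3LYP-D3(BJ)/def2-SVP, in electronic energy, moves the barrier, counted from the reactant at its lowest located minimum, by 0.8 kcal/mol, which counts as about the same.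

Where does the step lead? It ends with a reaction energy of -26.7 kcal/mol in electronic energy between the minima at the two ends of the path at ωB97M-V/def2-TZVP//B3LYP-D3(BJ)/def2-SVP in the gas phase. The calculation also has a reaction energy of -28.9 kcal/mol in electronic energy between the minima at the two ends of the path at B3LYP-D3(BJ)/def2-SVP in the gas phase.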